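On seeing the two structures, the forecaster thought of a closed arrangement in which boron would anchor the carbonyl oxygen while the far end of the allyl chain reaches for the carbonyl carbon. The molecules are `CO[B:4](OC)[CH2:5]/[CH:3]=[CH:9]/Cl` and `C=C[CH:7]=[O:6]`, and partner A is `CO[B:4]([CH2:5]/[CH:3]=[CH:9]/Cl)OC`, which bears C3, B4, C5 and C9, and partner B is `C=C[CH:7]=[O:6]`, which bears O6 and C7. As drawn, B4 carries two methoxy groups and the methylene carbon C5. C5 is joined to C3, and C3 is joined by a double bond to C9, which bears the chlorine. In the aldehyde, C7 is bonded to O6 and to a vinyl group. The product `C=C[C@H:7]([C@H:9](Cl)[CH:3]=[CH2:5])[O:6][B:4](OC)OC` shows what has to happen. C9-C7 forms and B4-O6 forms, while C5-B4 breaks. C3-C5 rises to a double bond. C9-C3 drops to a single bond, and O6-C7 drops to a single bond as well. The six reacting atoms can therefore close a ring.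

The forecaster reasoned that the empty orbital on boron would engage the oxygen at the outset. The contact between boron and oxygen was therefore expected to be close to a finished dative bond at the saddle point. The bond between the two carbon atoms should, in the forecaster's view, come along more slowly and still be long there. For the barrier, the forecaster argued that the chlorine would make the allyl terminus a poorer nucleophile, and that the methoxy groups would temper the acidity of boron. The forecaster thought that both effects would make the climb harder. It reasoned that the unhindered aldehyde with its conjugated vinyl group would help in turn. A barrier of middling height was what the forecaster expected from weighing these points. With one bond expected to be far on and the other two expected to be less so, the forecaster judged that the saddle point would sit midway along the path.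

The optimised saddle point has the reacting atoms in a ring of six, a chair, and it carries a single imaginary frequency of 342i cm-1. Within that vibration, C9-C7 makes up 53% of the stretching of the three forming and breaking bonds in the imaginary mode, C5-B4 makes up 42% of the stretching of the three forming and breaking bonds in the imaginary mode, and B4-O6 makes up 5% of the stretching of the three forming and breaking bonds in the imaginary mode. The geometry comes next, beginning with the bond between the two carbon atoms. The structure shows a C9-C7 distance of 2.32 Å at the transition state, against a C9-C7 distance of 1.55 Å at the product end of the path. On this separation, the blind forecast of 2.20 Å for C9-C7 at the transition state is 0.12 Å shorter than the calculated value and counts as a hit. The contact of boron with oxygen is the second length in question. Here the calculation finds a B4-O6 distance of 1.49 Å, to be set beside a B4-O6 distance of 1.37 Å at the product end of the path. The blind forecast of 1.65 Å for B4-O6 at the transition state is 0.16 Å longer than the calculated value. The bond that is given up has a C5-B4 distance of 1.86 Å, compared with a C5-B4 distance of 1.59 Å at the reactant end of the path.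

How far has each bond come? A word on terms is needed here: by bond order is meant the Wiberg bond order in the IAO basis, by charge the IAO charge, at B3LYP-D3(BJ)/def2-SVP. In these terms, B4-O6 has made 70% of its change in bond order at the transition state, and C9-C7 has made 29% of its change in bond order. For the departing bond, C5-B4 has made 43% of its change in bond order. Over the whole set, the three forming and breaking bonds have made 48% of their change in bond order on average. As to where the saddle point lies, the blind forecast that the transition state would be central holds: the saddle point is central.

What remains is the height of the climb, and a convention has to be fixed for it: unless something else is named, an energy here is an electronic energy at ωB97M-V/def2-TZVP on geometries from B3LYP-D3(BJ)/def2-SVP in the gas phase, and a barrier is counted from the separated molecules. The geometry level itself yields a barrier in electronic energy above the separated molecules at B3LYP-D3(BJ)/def2-SVP in the gas phase that comes to 0.3 kcal/mol. That value can be split into the cost of deforming each molecule and what their contact returns. Deformation asks for an electronic distortion energy of partner A of 57.2 kcal/mol at B3LYP-D3(BJ)/def2-SVP in the gas phase. The aldehyde contributes an electronic distortion energy of partner B of 9.2 kcal/mol at B3LYP-D3(BJ)/def2-SVP in the gas phase. Against these stands an electronic interaction energy of -66.2 kcal/mol between the two distorted partners at the transition state at B3LYP-D3(BJ)/def2-SVP in the gas phase. Across the whole step the computation gives a reaction energy of -40.5 kcal/mol in electronic energy between the separate, relaxed molecules of the two sides at ωB97M-V/def2-TZVP//B3LYP-D3(BJ)/def2-SVP in the gas phase. The refined single-point energies lead to a barrier in electronic energy above the separated molecules at ωB97M-V/def2-TZVP//B3LYP-D3(BJ)/def2-SVP in the gas phase that comes to 9.2 kcal/mol. Concerning this height, the blind forecast of 16.0 kcal/mol for the barrier in electronic energy above the separated molecules at ωB97M-V/def2-TZVP//B3LYP-D3(BJ)/def2-SVP in the gas phase lies 6.8 kcal/mol over the calculated value.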